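The forecaster had the drawing to go on and little else: the two structures, the bonds that change, the level and the medium, and no number from the calculation. The drawing is this: `CC(C)C[C:5]1=[CH:2][CH2:6]S[CH2:3]1>>CC(C)C[c:5]1[cH:2][cH:6]s[cH:3]1.[H][H]`. As drawn, from left to right, this step is a loss of dihydrogen from a five-membered ring (a 1,4-elimination across the ring).

Read it the way you would read any scheme. The starting ring has five atoms: sulfur, C3, C5, C2 and C6. C5 and C2 are joined by the one double bond of that ring, and C5 also carries the isobutyl group. C6 and C3 are the two saturated ring carbons, one on each side of the sulfur. Each of them gives up a hydrogen: H6 comes off C6 and H3 comes off C3. The bonds H6-C6 and C3-H3 break, H6-H3 forms, the pair leaves as dihydrogen, and the ring ends up as a thiophene.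

The forecaster reasoned that both carbon-hydrogen bonds would go in one move. It argued that the height of the barrier would come from the cost of breaking those two bonds while the new bond between the hydrogens was still partly made. The forecaster assumed that the isobutyl group would hardly touch the barrier. The forecaster judged that the new thiophene ring would leave the two ends of the step close in energy. From that it expected a central transition state. It also guessed a figure for the barrier and a length for each of H6-C6 and H6-H3, with H6-H3 expected to stay longer than in free dihydrogen.

Now to the calculation, where energies are given in electronic energy with zero-point energy at ωB97M-V/def2-TZVP//B3LYP-D3(BJ)/def2-SVP in the gas phase and a barrier is counted from the minimum at the reactant end of the path, unless something else is named. The saddle point between the two ends has a single imaginary frequency of 1516i cm-1. Looking at the atoms that carry this motion, H6-H3 makes up 49% of the stretching of the three forming and breaking bonds in the imaginary mode, H6-C6 makes up 26% of the stretching of the three forming and breaking bonds in the imaginary mode and C3-H3 makes up 25% of the stretching of the three forming and breaking bonds in the imaginary mode.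

How high is the climb? On the geometries optimised at B3LYP-D3(BJ)/def2-SVP, the saddle point's and those of the minima on both sides, the barrier in electronic energy with zero-point energy above the minimum at the reactant end of the path in the gas phase comes to 55.6 kcal/mol at B3LYP-D3(BJ)/def2-SVP, 62.1 kcal/mol at B3LYP/6-31G(d), 62.0 kcal/mol at ωB97X-D/6-311+G(d,p), 61.0 kcal/mol at ωB97X-D/def2-SVP and 58.8 kcal/mol at ωB97M-V/def2-TZVP. The blind forecast of 47.0 kcal/mol for the barrier in electronic energy with zero-point energy above the minimum at the reactant end of the path at ωB97M-V/def2-TZVP//B3LYP-D3(BJ)/def2-SVP in the gas phase proved 11.8 kcal/mol too low. The step also has its energy balance, and the calculation shows a reaction energy of 8.8 kcal/mol between the minima at the two ends of the path, in electronic energy with zero-point energy at ωB97M-V/def2-TZVP//B3LYP-D3(BJ)/def2-SVP in the gas phase. At this level the step is more uphill than the forecaster's guess of two ends close in energy. How much does a solvent around the molecule matter? The barrier, counted from the reactant at its lowest located minimum, moves by 0.7 kcal/mol on the way from the gas phase into the SMD (solvation model based on density) continuum model of acetonitrile, at B3LYP-D3(BJ)/def2-SVP, in electronic energy: the two values count as about the same. For the other solvent tried, the barrier, counted from the reactant at its lowest located minimum, moves by 0.7 kcal/mol on the way from the gas phase into the SMD (solvation model based on density) continuum model of toluene, at B3LYP-D3(BJ)/def2-SVP, in electronic energy: the two values count as about the same.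

Next comes the shape of the molecule at the top of the climb. The ring starts with H6-C6 at 1.10 Å at the reactant end of the path and C3-H3 at 1.10 Å. Take the hydrogen on C6: the saddle point shows H6-C6 at 1.54 Å at the transition state. The forecast of 1.48 Å for H6-C6 proved 0.06 Å too short, which counts as a hit. Its partner on C3 stands with C3-H3 at 1.54 Å, and H6-C6 at the transition state, 1.54 Å, and C3-H3, 1.54 Å, are about the same. Between the two hydrogens the saddle point has H6-H3 at 1.03 Å at the transition state. The forecast of 1.00 Å for H6-H3 proved 0.03 Å too short, which counts as a hit. In the finished dihydrogen the calculation has H6-H3 at 0.76 Å at the product end of the path.

Bond orders and charges take the question further. Charges are IAO charges and bond orders are Wiberg bond orders in the IAO basis, at B3LYP-D3(BJ)/def2-SVP. The three bonds on the move stand with H6-H3 with a bond order of 0.45 at the transition state, H6-C6 with a bond order of 0.45 and C3-H3 with a bond order of 0.45. Around the ring the optimised structure has C6-C2 with a bond order of 1.28, C5-C3 with a bond order of 1.25 and C2-C5 with a bond order of 1.58. The two leaving hydrogens start with a charge of 0.14 e on H6 at the reactant end of the path and a charge of 0.14 e on H3. At the saddle point they carry a charge of 0.00 e on H6 at the transition state and a charge of 0.01 e on H3. The ring carbons that hold them start with a charge of -0.31 e on C6 at the reactant end of the path and a charge of -0.32 e on C3. At the saddle point these carbons carry a charge of -0.27 e on C6 at the transition state and a charge of -0.28 e on C3.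

How far has each bond come at the top? H6-C6 has covered 52% of the way to its product bond order, and C3-H3 has covered 52% of the way to its product bond order. Along the path C3-H3 and H6-C6 change together, and C3-H3 and H6-C6 are about equally far along at the transition state. For the bond between the hydrogens, H6-H3 has covered 45% of the way to its product bond order at the transition state. The three forming and breaking bonds have made 50% of their change in bond order on average. The path has a single stage. The blind forecast that the transition state would be central holds: the transition state is central.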